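In `C[SiH:9](C)[C:5](c1ccccc1F)=[O:6]>>C[SiH:9](C)[O:6][C:5]c1ccccc1F`, Si9-O6 forms and Si9-C5 breaks. C5-O6 drops to a single bond. Silicon keeps its two methyl groups and its hydrogen, and C5 ends bonded to O6 and the ring carbon alone. The step drawn here, read from left to right, is a 1,2-shift of silicon from carbon to oxygen in an acylsilane.

What has to be known before any energy can be trusted? Where the structures come from, for a start. The saddle point and the minima on both sides were optimised at B3LYP-D3(BJ)/def2-SVP, and each other level named below is a single point on those structures. Three questions stay open. How high does the saddle point stand above the reactant? Where does the product stand? How far do those two answers differ from level to level?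

Barriers are counted from the reactant at its lowest located minimum; unless something else is named they are given in electronic energy, in the gas phase, at B3LYP-D3(BJ)/def2-SVP. For the shift of silicon, the calculation gives a barrier of 37.3 kcal/mol at B3LYP-D3(BJ)/def2-SVP in the gas phase, in electronic energy, above the reactant at its lowest located minimum. The product side comes with a reaction energy of 32.4 kcal/mol at B3LYP-D3(BJ)/def2-SVP in the gas phase, in electronic energy, between the reactant and the product, each at its lowest located minimum.

What happens if the method keeps its name and the basis set is exchanged? The saddle point now stands at a barrier of 35.3 kcal/mol at B3LYP-D3(BJ)/6-31G(d)//B3LYP-D3(BJ)/def2-SVP in the gas phase, in electronic energy, above the reactant at its lowest located minimum, and the product side has a reaction energy of 32.2 kcal/mol at B3LYP-D3(BJ)/6-31G(d)//B3LYP-D3(BJ)/def2-SVP in the gas phase, in electronic energy, between the reactant and the product, each at its lowest located minimum. How large is the shift? Here, in electronic energy in the gas phase, the change from B3LYP-D3(BJ)/def2-SVP to B3LYP-D3(BJ)/6-31G(d)//B3LYP-D3(BJ)/def2-SVP lowers the barrier, counted from the reactant at its lowest located minimum, by 2.0 kcal/mol.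

A sceptic next asks for a second method, beginning with the basis set just used. It gives a barrier of 33.2 kcal/mol at M06-2X/6-31G(d)//B3LYP-D3(BJ)/def2-SVP in the gas phase, in electronic energy, above the reactant at its lowest located minimum, along with a reaction energy of 29.3 kcal/mol at M06-2X/6-31G(d)//B3LYP-D3(BJ)/def2-SVP in the gas phase, in electronic energy, between the reactant and the product, each at its lowest located minimum. And the shift? Here, in electronic energy in the gas phase, the change from B3LYP-D3(BJ)/def2-SVP to M06-2X/6-31G(d)//B3LYP-D3(BJ)/def2-SVP lowers the barrier, counted from the reactant at its lowest located minimum, by 4.1 kcal/mol. Its other basis set brings a barrier of 34.6 kcal/mol at M06-2X/6-311+G(d,p)//B3LYP-D3(BJ)/def2-SVP in the gas phase, in electronic energy, above the reactant at its lowest located minimum and a reaction energy of 28.0 kcal/mol at M06-2X/6-311+G(d,p)//B3LYP-D3(BJ)/def2-SVP in the gas phase, in electronic energy, between the reactant and the product, each at its lowest located minimum. For that pair of levels, in electronic energy in the gas phase, the change from B3LYP-D3(BJ)/def2-SVP to M06-2X/6-311+G(d,p)//B3LYP-D3(BJ)/def2-SVP lowers the barrier, counted from the reactant at its lowest located minimum, by 2.7 kcal/mol.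

Does a third method change the answers? With the basis set just used, it yields a barrier of 36.1 kcal/mol at ωB97X-D/6-311+G(d,p)//B3LYP-D3(BJ)/def2-SVP in the gas phase, in electronic energy, above the reactant at its lowest located minimum and a reaction energy of 30.8 kcal/mol at ωB97X-D/6-311+G(d,p)//B3LYP-D3(BJ)/def2-SVP in the gas phase, in electronic energy, between the reactant and the product, each at its lowest located minimum. The size of the shift still has to be stated: in electronic energy in the gas phase, the change from B3LYP-D3(BJ)/def2-SVP to ωB97X-D/6-311+G(d,p)//B3LYP-D3(BJ)/def2-SVP lowers the barrier, counted from the reactant at its lowest located minimum, by 1.2 kcal/mol. One basis set remains, and it yields a barrier of 32.1 kcal/mol at ωB97X-D/def2-TZVP//B3LYP-D3(BJ)/def2-SVP in the gas phase, in electronic energy, above the reactant at its lowest located minimum and a reaction energy of 28.0 kcal/mol at ωB97X-D/def2-TZVP//B3LYP-D3(BJ)/def2-SVP in the gas phase, in electronic energy, between the reactant and the product, each at its lowest located minimum. For the last of the levels, in electronic energy in the gas phase, the change from B3LYP-D3(BJ)/def2-SVP to ωB97X-D/def2-TZVP//B3LYP-D3(BJ)/def2-SVP lowers the barrier, counted from the reactant at its lowest located minimum, by 5.2 kcal/mol.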